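`C=CC[N:4]=[N+:7]=[N-:8].N#Cc1cccc([C:3]#[CH:5])c1`

Two bonds have to be made here, N4-C5 and N8-C3, and you can read them straight off the labels: `C=CC[N:4]=[N+:7]=[N-:8].N#Cc1cccc([C:3]#[CH:5])c1>>C=CC[n:4]1[n:7][n:8][c:3](-c2cccc(C#N)c2)[cH:5]1`. And what has to be broken? Look along the azide `C=CC[N:4]=[N+:7]=[N-:8]`: N4, N7 and N8 stay linked in a chain, and N4 keeps its allyl group. Now look at the alkyne `[CH:5]#[C:3]c1cccc(C#N)c1`: C3 and C5 are joined by a triple bond, C3 carries the benzene ring with its cyano group, and C5 carries a hydrogen. Join the two ends of the chain to the two ends of the alkyne and a five-membered ring closes, with N4, N7, N8, C3 and C5 as its atoms: `C=CCn1cc(-c2cccc(C#N)c2)nn1`. As drawn, from left to right, this step is a 1,3-dipolar cycloaddition of an azide to an alkyne.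

Where was the saddle point found? It was optimised, with the minima on both sides, at B3LYP-D3(BJ)/def2-SVP in the gas phase, and at that saddle point the reacting atoms form a ring of five atoms. Every other level you meet today is a single point on those geometries. Two questions are open for you: how high is the barrier at each level, and how large is the shift from one level to the geometry's own?

What follows is electronic energy at B3LYP-D3(BJ)/def2-SVP in the gas phase, with each barrier counted from the separated molecules, wherever nothing else is named. Start where the geometries were found: the calculation has a 13.4 kcal/mol barrier at B3LYP-D3(BJ)/def2-SVP in the gas phase, in electronic energy, above the separated molecules. For the whole step you get a reaction energy of -77.2 kcal/mol at B3LYP-D3(BJ)/def2-SVP in the gas phase, in electronic energy, between the separate, relaxed molecules of the two sides.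

Which level comes next? Take B3LYP/def2-SVP, and you read a 20.0 kcal/mol barrier at B3LYP/def2-SVP//B3LYP-D3(BJ)/def2-SVP in the gas phase, in electronic energy, above the separated molecules. The step itself comes out with a reaction energy of -71.5 kcal/mol at B3LYP/def2-SVP//B3LYP-D3(BJ)/def2-SVP in the gas phase, in electronic energy, between the separate, relaxed molecules of the two sides. And the shift? Going from B3LYP-D3(BJ)/def2-SVP to B3LYP/def2-SVP//B3LYP-D3(BJ)/def2-SVP, in electronic energy in the gas phase, raises the barrier, counted from the separated molecules, by 6.6 kcal/mol.

Now change the functional and the basis set at once, with M06-2X/6-31G(d). Here you find a 17.2 kcal/mol barrier at M06-2X/6-31G(d)//B3LYP-D3(BJ)/def2-SVP in the gas phase, in electronic energy, above the separated molecules. Beside it stands a reaction energy of -82.1 kcal/mol at M06-2X/6-31G(d)//B3LYP-D3(BJ)/def2-SVP in the gas phase, in electronic energy, between the separate, relaxed molecules of the two sides. Going from B3LYP-D3(BJ)/def2-SVP to M06-2X/6-31G(d)//B3LYP-D3(BJ)/def2-SVP, in electronic energy in the gas phase, raises the barrier, counted from the separated molecules, by 3.8 kcal/mol.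

One level remains for you, PBE0-D3(BJ)/def2-TZVP. The saddle point now stands at a 16.6 kcal/mol barrier at PBE0-D3(BJ)/def2-TZVP//B3LYP-D3(BJ)/def2-SVP in the gas phase, in electronic energy, above the separated molecules. For the step as a whole, the calculation has a reaction energy of -80.1 kcal/mol at PBE0-D3(BJ)/def2-TZVP//B3LYP-D3(BJ)/def2-SVP in the gas phase, in electronic energy, between the separate, relaxed molecules of the two sides. What is the shift this time? Going from B3LYP-D3(BJ)/def2-SVP to PBE0-D3(BJ)/def2-TZVP//B3LYP-D3(BJ)/def2-SVP, in electronic energy in the gas phase, raises the barrier, counted from the separated molecules, by 3.2 kcal/mol. Outside that comparison, ωB97M-V/def2-TZVP, which benchmarks usually find more accurate, gives this step a barrier of 19.3 kcal/mol and a reaction energy of -76.9 kcal/mol on the same geometries.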